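How high is the barrier for this step on palladium? Look first at the drawing, and at what the metal holds in it. `[Pd:4](<-[P:2](C(C)(C)C)(C(C)(C)C)C(C)(C)C)([Cl:5])[C@@H:1](C(=O)OC)[CH2:3]c1cc2c(cc1Cl)[n+](c(c(C(F)(F)F)[n+]2[O-])C(CC)=O)[O-]>>[PdH:4]<-1([Cl:5])(<-[CH:3](c2c(cc3c([n+](c(C(F)(F)F)c(C(CC)=O)[n+]3[O-])[O-])c2)Cl)=[CH:1]1C(=O)OC)<-[P:2](C(C)(C)C)(C(C)(C)C)C(C)(C)C` The step is the loss of a beta hydrogen from a palladium alkyl to the metal. Arrows mark ligand atoms that lend electrons to the metal, and arrows from neighbouring carbons stand for one side-on hold. The neural network potential OrbMol v2 provided both geometries and energies. In the starting complex Pd4 carries tri-tert-butylphosphine and chloride. At the start H3 and C3 are held by Pd4 in an agostic contact, which the drawing omits. The alkyl chain on Pd4 runs through C1, which bears a methyl ester, to C3, which bears H3 and a fused aromatic ring system. That system joins a benzene ring carrying a chlorine to a nitrogen ring with an oxygen on each nitrogen, a trifluoromethyl group and a propanoyl group. In the drawing Pd4-H3 forms while C3-H3 breaks; C3 joins Pd4 as part of the bound alkene.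

The forecaster was given the drawing, the type of step and a note on the start, and no number. It reasoned that the start was already an agostic complex, with the carbon-hydrogen bond stretched and pre-organised, which left only the last shift of H3 onto the metal and therefore a small barrier. It took the very bulky phosphine to keep palladium at low coordination and the site for H3 open, with chloride opposite that site exerting only a weak pull on the new hydride. It judged C1 opposite P2 a strained pairing of strong donors, which the exchange of the alkyl bond for a side-on alkene relieved. It then weighed the electron-poor aryl ring on C3 and the ester on C1, which made the departing hydrogen less hydridic and the agostic donation weaker, and it raised the barrier a little on that account. The alkene, conjugated on both sides, looked to it like a good back-bonding acceptor for the electron-rich metal hydride, yet the lost agostic contact and the crowded metal left the end state near thermoneutral, probably a little uphill. It placed the saddle late, with the metal-hydrogen bond almost formed and the carbon-hydrogen bond well stretched.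

Now for the calculation, energies first. OrbMol v2 approximates ωB97M-V/def2-TZVPD; a small network taught at this level on like steps corrected its electronic energies. Electronic energies hold no zero-point energy, while a hydrogen moves in this step. Values are gas-phase electronic energy, measured from the first minimum. The answer to the opening question is a saddle point 1.9 kcal/mol above the start. One starting conformer lies behind the barrier. For the barrier the forecast was 5.0 kcal/mol, 3.1 kcal/mol too high. Counted from the start, the final form is 1.9 kcal/mol lower. On end minus start the forecaster offered 2.0 kcal/mol, which is 3.9 kcal/mol too high. One barrier of the step, forward or back, is near the error of the method.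

Follow the travelling hydrogen next. In the first minimum C3-H3 is 1.23 Å, at the transition state 1.63 Å. On C3-H3 at the saddle point the forecaster named 1.48 Å, which is 0.15 Å too short. At the transition state Pd4-H3 is 1.54 Å, in the second minimum 1.51 Å. On Pd4-H3 in the transition structure the forecaster named 1.60 Å, which is 0.06 Å too long.

The carbon chain and the remaining ligands move along with it. Pd4-C3 is 2.26 Å in the first minimum and 2.23 Å in the transition structure. Pd4-C1 runs from 2.05 Å in the first minimum to 2.16 Å in the transition structure and to 2.31 Å in the second minimum. C1-C3 is 1.48 Å in the first minimum, 1.41 Å in the transition state and 1.36 Å in the second minimum. Pd4-P2 stands at 2.34 Å in the transition structure, against 2.39 Å in the first minimum and 2.31 Å in the second minimum. Pd4-Cl5 passes from 2.32 Å through 2.36 Å at the transition state to 2.41 Å. In the first minimum the angle C1-Pd4-Cl5 is 92°, at the saddle point 91°, in the second minimum 84°. On Pd4, C1 lies opposite P2 at the start and the former H3 opposite Cl5 at the end, and no rearranged form was calculated. At the end the two groups on the bound alkene stand on opposite sides of the double bond.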